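`CC(=O)N(C)c1cc[c:5]([O:2]/[CH:1]=[N:7]/C)nc1`

What is the barrier of this step, and how does its value depend on the kind of energy quoted?

C5 is a pyridine carbon next to the ring nitrogen, and it carries O2. O2 is bonded to C1, which bears one hydrogen and a double bond to N7, and N7 carries a methyl group. The ring carbon opposite C5 carries an amide nitrogen with a methyl and an acetyl group. Drawn out, the step is `CC(=O)N(C)c1cc[c:5]([O:2]/[CH:1]=[N:7]/C)nc1>>CC(=O)N(C)c1cc[c:5]([N:7](C)[CH:1]=[O:2])nc1`. As drawn, from left to right, this step is a Chapman rearrangement. C5-N7 forms and C5-O2 breaks, and O2-C1 rises to a double bond while C1-N7 drops to a single bond.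

One would expect C5 to be electrophilic beside the ring nitrogen. The forecaster reasoned that N7 could reach C5 only across the single carbon C1. It reasoned that an approach perpendicular to the ring would twist the imine out of conjugation and would be costly. It thought that the ring nitrogen would lower that cost by accepting charge. The forecaster reasoned that exchanging a carbon-oxygen single bond and a carbon-nitrogen double bond for a carbon-nitrogen single bond and a carbon-oxygen double bond should release energy, and it thought that the amide carbonyl would be a very stable unit.

The setting, unless another is named: electronic energy, ωB97M-V/def2-TZVP//B3LYP-D3(BJ)/def2-SVP, the gas phase, with a barrier measured from the reactant at its lowest located minimum. For the bare saddle point the calculation finds a barrier of 42.0 kcal/mol above the reactant at its lowest located minimum, in electronic energy at ωB97M-V/def2-TZVP//B3LYP-D3(BJ)/def2-SVP in the gas phase. The blind forecast of 34.0 kcal/mol for the barrier in electronic energy above the reactant at its lowest located minimum at ωB97M-V/def2-TZVP//B3LYP-D3(BJ)/def2-SVP in the gas phase turned out 8.0 kcal/mol too low.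

Zero-point energy is the first term to enter, and the step then shows a barrier of 40.7 kcal/mol above the reactant at its lowest located minimum, in electronic energy with zero-point energy at ωB97M-V/def2-TZVP//B3LYP-D3(BJ)/def2-SVP in the gas phase. Next comes a barrier of 40.5 kcal/mol above the reactant at its lowest located minimum, in enthalpy at ωB97M-V/def2-TZVP//B3LYP-D3(BJ)/def2-SVP in the gas phase. Free energy with all vibrations harmonic brings a barrier of 41.8 kcal/mol above the reactant at its lowest located minimum, in free energy (harmonic, 1 atm) at ωB97M-V/def2-TZVP//B3LYP-D3(BJ)/def2-SVP in the gas phase.

The treatment of low modes after Grimme places each vibration's entropy between that of a harmonic oscillator and that of a free rotor, the softer the vibration the closer to the rotor, and it leaves zero-point energy and enthalpy harmonic. With that treatment the step has a barrier of 41.3 kcal/mol above the reactant at its lowest located minimum, in free energy (low modes after Grimme, 1 atm) at ωB97M-V/def2-TZVP//B3LYP-D3(BJ)/def2-SVP in the gas phase. The standard state then enters, with a barrier of 41.8 kcal/mol above the reactant at its lowest located minimum, in free energy (harmonic, 1 M) at ωB97M-V/def2-TZVP//B3LYP-D3(BJ)/def2-SVP in the gas phase and a barrier of 41.3 kcal/mol above the reactant at its lowest located minimum, in free energy (low modes after Grimme, 1 M) at ωB97M-V/def2-TZVP//B3LYP-D3(BJ)/def2-SVP in the gas phase.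

The step ends with a reaction energy that comes to -20.8 kcal/mol between the minima at the two ends of the path, in electronic energy at ωB97M-V/def2-TZVP//B3LYP-D3(BJ)/def2-SVP in the gas phase. The path also has a reaction energy that comes to -24.7 kcal/mol between the minima at the two ends of the path, in electronic energy at B3LYP-D3(BJ)/def2-SVP in the gas phase. The calculation further finds a reaction energy that comes to -21.6 kcal/mol between the reactant and the product, each at its lowest located minimum, in electronic energy at ωB97M-V/def2-TZVP//B3LYP-D3(BJ)/def2-SVP in the gas phase. The blind forecast of -15.0 kcal/mol for the reaction energy in electronic energy between the reactant and the product, each at its lowest located minimum at ωB97M-V/def2-TZVP//B3LYP-D3(BJ)/def2-SVP in the gas phase turned out 6.6 kcal/mol too high.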